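What sits on the reacting atoms? The step as drawn is `CS(=O)(=O)/[CH:5]=[CH:4]/[CH:3]=[CH2:7].C[C:8](C(=O)C(F)(F)F)=[CH2:2]>>CS(=O)(=O)[C@H:5]1[CH:4]=[CH:3][CH2:7][C@:8](C)(C(=O)C(F)(F)F)[CH2:2]1`. On the left stands a chain of four carbons, C5, C4, C3 and C7. The methylsulfonyl group sits on C5, and C7 is a bare methylene end. In the other molecule C8 carries a methyl group and the trifluoroacetyl group, and C2, its doubly bonded neighbour, is a second methylene end. Two bonds form, C7-C8 and C5-C2, and the product has a ring of six carbons. In that ring C3-C4 rises to a double bond, and C4-C5, C3-C7 and C2-C8 drop to single bonds.

As drawn, from left to right, this step is a Diels-Alder reaction.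

The saddle point and the minima on both sides were optimised at B3LYP-D3(BJ)/def2-SVP. At the saddle point the reacting atoms form a ring of six atoms, and its shape is exo, with the trifluoroacetyl carbonyl group s-cis to the reacting C2-C8 double bond. Every other level is a single point on those structures. What has to be known now? How high is the barrier at each level, and how far does each number lie from that of the geometry's own level?

Energies are given in electronic energy at B3LYP-D3(BJ)/def2-SVP in the gas phase and a barrier is counted from the separated molecules, unless something else is named. The geometry's own level gives a 7.0 kcal/mol barrier above the separated molecules, in electronic energy at B3LYP-D3(BJ)/def2-SVP in the gas phase. What does a second level say of the same structures? The first single point brings a 5.5 kcal/mol barrier above the separated molecules, in electronic energy at PBE0-D3(BJ)/def2-SVP//B3LYP-D3(BJ)/def2-SVP in the gas phase. Two single points remain, and the next brings a 15.2 kcal/mol barrier above the separated molecules, in electronic energy at ωB97X-D/6-311+G(d,p)//B3LYP-D3(BJ)/def2-SVP in the gas phase. The last one brings an 18.0 kcal/mol barrier above the separated molecules, in electronic energy at ωB97X-D/def2-TZVP//B3LYP-D3(BJ)/def2-SVP in the gas phase.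

And what of the end of the path, with the ring closed? The geometry's own level has a reaction energy that comes to -46.8 kcal/mol between the separate, relaxed molecules of the two sides, in electronic energy at B3LYP-D3(BJ)/def2-SVP in the gas phase. The single points, in the same order, start with a reaction energy that comes to -56.6 kcal/mol between the separate, relaxed molecules of the two sides, in electronic energy at PBE0-D3(BJ)/def2-SVP//B3LYP-D3(BJ)/def2-SVP in the gas phase. Next comes a reaction energy that comes to -47.9 kcal/mol between the separate, relaxed molecules of the two sides, in electronic energy at ωB97X-D/6-311+G(d,p)//B3LYP-D3(BJ)/def2-SVP in the gas phase. The last entry is a reaction energy that comes to -44.1 kcal/mol between the separate, relaxed molecules of the two sides, in electronic energy at ωB97X-D/def2-TZVP//B3LYP-D3(BJ)/def2-SVP in the gas phase.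

How large, then, is each shift in the barrier, taken against the geometry's own level? Going from B3LYP-D3(BJ)/def2-SVP to PBE0-D3(BJ)/def2-SVP//B3LYP-D3(BJ)/def2-SVP, in electronic energy in the gas phase, lowers the barrier, counted from the separated molecules, by 1.5 kcal/mol. In the next case, going from B3LYP-D3(BJ)/def2-SVP to ωB97X-D/6-311+G(d,p)//B3LYP-D3(BJ)/def2-SVP, in electronic energy in the gas phase, raises the barrier, counted from the separated molecules, by 8.2 kcal/mol. In the last case, going from B3LYP-D3(BJ)/def2-SVP to ωB97X-D/def2-TZVP//B3LYP-D3(BJ)/def2-SVP, in electronic energy in the gas phase, raises the barrier, counted from the separated molecules, by 11.0 kcal/mol.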